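`C[C:8]#[N+:9][O-:1].CC[C:2]#[C:4]C(=O)OC`

Bonds to make: C8-C2 and O1-C4, with no bond lost outright, reading from `C[C:8]#[N+:9][O-:1].CC[C:2]#[C:4]C(=O)OC>>CC[c:2]1[c:8](C)[n:9][o:1][c:4]1C(=O)OC`. As drawn, from left to right, this step is a 1,3-dipolar cycloaddition of a nitrile oxide to an alkyne. Left side: `C[C:8]#[N+:9][O-:1]` is acetonitrile oxide, the chain C8, N9, O1, with C8-N9 drawn as a triple bond. N9 holds the formal plus charge and O1 the formal minus charge. C8 bears a methyl group as its one substituent. The other molecule, `CC[C:2]#[C:4]C(=O)OC`, is a methyl ester with its triple bond at C2-C4. Its two alkyne carbons carry different groups: C2 has an ethyl group, and C4 has the ester carbonyl carbon directly attached. Right side: `CC[c:2]1[c:8](C)[n:9][o:1][c:4]1C(=O)OC` is an isoxazole, a ring of five atoms closed through O1, N9, C8, C2 and C4, and it carries no formal charges. The new C8-C2 bond joins the methyl-bearing carbon of the nitrile oxide to the ethyl-bearing alkyne carbon. Those two groups stand on neighbouring ring carbons. The new O1-C4 bond joins the oxygen to the ester-bearing alkyne carbon. The ester stands on the ring carbon beside O1. Neither C2-C4 nor C8-N9 is drawn triple on the product side; both are ring bonds there.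

By reaction energy is meant the difference between the separate, relaxed molecules of the two sides; one set of geometries, optimised at B3LYP-D3(BJ)/def2-SVP, serves both levels; the comparison is of electronic energies in the gas phase. From M06-2X/def2-TZVP to ωB97M-V/def2-TZVP this step's reaction energy goes from -79.2 kcal/mol to -84.3 kcal/mol: the reaction energy shifts by -5.1 kcal/mol. Within the class, over 231 counted steps, the shift has its median at -4.8 kcal/mol; -5.4 kcal/mol to -3.9 kcal/mol holds eight of ten; among those counted, this step lies inside that span. For a further step in this class, take 4.8 kcal/mol off its reaction energy at M06-2X/def2-TZVP to estimate the one at ωB97M-V/def2-TZVP, give or take 0.9 kcal/mol, that span's farthest reach from its median; that margin is on the change of level alone. Applied to this step, the rule turns -79.2 kcal/mol into -84.0 kcal/mol (less 4.8 kcal/mol); the value computed at ωB97M-V/def2-TZVP is -84.3 kcal/mol, a gap of 0.3 kcal/mol, inside the margin.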